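Start with me at the reactant end, where every bond still stands as it is drawn. You have two molecules. One is `[NH:4]=[CH2:3]`, with a double bond between C3 and N4. The other is `C=[C:6]=[N:7][NH:8]O`: here C6 carries two double bonds, one to a terminal methylene group and one to N7, then N7 is joined to N8, and N8 bears a hydroxyl group and the hydrogen H8. The product is `C=[C:6](/[N:7]=[N:8]\O)[CH2:3][NH2:4]`.

What has to happen on the way? Read it off the two drawings. C3-C6 forms, and this joins the two molecules. N4-H8 forms, while N8-H8 breaks; the hydrogen moves from one nitrogen to the other. C3-N4 drops to a single bond, C6-N7 drops to a single bond, and N8-N7 rises to a double bond. Count the reacting atoms round: C3, N4, H8, N8, N7, C6. That is a ring of six atoms at the transition state.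

Now the open questions. Where on the path does the transition state lie? How high is it? And does the carbon-carbon bond change along with the transfer of the hydrogen, or does one of them go before the other?

Two conventions, then we walk. For the bookkeeping of the bonds, the charges are IAO charges and the bond orders are of Wiberg's kind, in the IAO basis. For the energies, barriers are counted from the complex of the two partners; unless something else is named they are given in electronic energy, in the gas phase, at B3LYP-D3(BJ)/def2-SVP.

Where is the top? The calculation gives that the transition state comes at 21% of the stretch of the path in which the bonds change. Look at H8 between its two nitrogens there, and at the distance between the two carbons: at 21% of the stretch of the path in which the bonds change the electronic energy at B3LYP-D3(BJ)/def2-SVP in the gas phase is 21.7 kcal/mol above the complex of the two partners, with C3-C6 at 2.55 Å (bond order 0.18), N4-H8 at 1.23 Å (0.51), N8-H8 at 1.34 Å (0.39).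

How high is that climb, then? The calculation gives a 21.7 kcal/mol barrier in electronic energy above the complex of the two partners at B3LYP-D3(BJ)/def2-SVP in the gas phase. On the same geometries the second method gives a 27.1 kcal/mol barrier in electronic energy above the complex of the two partners at ωB97M-V/def2-TZVP//B3LYP-D3(BJ)/def2-SVP in the gas phase.

Now the question of sequence. For the hydrogen's new bond and the carbon-carbon bond, the calculation finds that along the path N4-H8 changes before C3-C6. You can pin this to positions on the path: N4-H8 reaches half of its change at 21% of the stretch of the path in which the bonds change, and C3-C6 reaches half of its change at 53% of that stretch. And is there a resting place in between? The calculation says that the path runs in one stage.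

Walk on to the product end. What is there to look at? Check where H8 now sits, how distant N8 has become from it, and what separates C3 from C6: at 98% of the stretch of the path in which the bonds change the electronic energy at B3LYP-D3(BJ)/def2-SVP in the gas phase is -18.8 kcal/mol above the complex of the two partners, with C3-C6 at 1.74 Å (bond order 0.84), N4-H8 at 1.02 Å (0.90), N8-H8 at 2.24 Å (0.01).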